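In `c1ccc([CH:3]=[N+:9]=[N-:1])cc1.FC(F)[C:4]#[CH:5]>>FC(F)[C:4]1=[CH:5][C@@H:3](c2ccccc2)[N:9]=[N:1]1`, the bonds to be made are C3-C5 and N1-C4, and none is to be broken. The step drawn here, read from left to right, is a 1,3-dipolar cycloaddition of a diazo compound to an alkyne.

What are the two starting molecules? The diazo compound `[N-:1]=[N+:9]=[CH:3]c1ccccc1` has a C3 that carries one hydrogen and a phenyl ring. C3 is double-bonded to N9, and N9 is double-bonded to the terminal N1. N9 bears a formal positive charge and N1 a formal negative one. The alkyne `[CH:5]#[C:4]C(F)F` is terminal: C5 carries a hydrogen, and C4 carries the difluoromethyl group.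

What is the product? The molecule `FC(F)[C:4]1=[CH:5][C@@H:3](c2ccccc2)[N:9]=[N:1]1` is neutral and contains a five-membered ring. In that ring, C3 is bonded to C5, C5 to C4, C4 to N1, N1 to N9, and N9 to C3.

What becomes of the multiple bonds at the carbon atoms? C3-N9 drops to a single bond. C5-C4, a triple bond in the alkyne, is a double bond in the product.

What does the drawing show at C3? This atom now has four different groups on it, and it is a stereocentre, drawn in one configuration.

Both levels are run on one set of geometries, from B3LYP-D3(BJ)/def2-SVP; all energies are electronic energies in the gas phase; a reaction energy is the difference between the separate, relaxed molecules of the two sides. For this step the calculation gives a reaction energy of -50.8 kcal/mol at M06-2X/def2-TZVP and of -56.4 kcal/mol at ωB97M-V/def2-TZVP; that is a shift of -5.6 kcal/mol. Among the 479 steps counted for this class, the shift has a median of -5.3 kcal/mol, eight of ten from -6.2 kcal/mol to -4.4 kcal/mol; this step is among those counted and lies inside that span. As to a further step of the class, take 5.3 kcal/mol off the value at M06-2X/def2-TZVP, and the result estimates that step's reaction energy at ωB97M-V/def2-TZVP, allowing 0.9 kcal/mol, as far as that span reaches from the median; the margin tells how well the one level can stand in for the other in this class, not how accurate either is. Applied to this step, the rule turns -50.8 kcal/mol into -56.1 kcal/mol (less 5.3 kcal/mol); the value computed at ωB97M-V/def2-TZVP is -56.4 kcal/mol, a gap of 0.3 kcal/mol, inside the margin.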